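How high is the barrier for the step `[C@H]1(OC[C@H]([C@@H](c2ccccc2)[N:5](C)C)CO1)CC.O=C([CH2:2][Cl:1])NC>>c1c([C@H]([C@H]2CO[C@H](OC2)CC)[N+:5](C)([CH2:2]C(=O)NC)C)cccc1.[Cl-:1]`? In kind, the step is a substitution of halide by a tertiary amine.

The substrate, `C1O[C@H](CC)OC[C@@H]1[C@@H](c1ccccc1)[N:5](C)C`, holds a six-membered ring with two oxygen atoms, and the ring carbon between these oxygens bears an ethyl group. The ring carbon flanked by the two methylene groups bears a side chain: one carbon carrying a phenyl group and the amine nitrogen N5. N5 also bears two methyl groups and has no formal charge. In the chloroacetamide, `O=C(NC)[CH2:2][Cl:1]`, C2 carries Cl1, two hydrogens and the carbonyl carbon of an amide whose nitrogen holds a methyl group. In the product, `C[N+:5]([CH2:2]C(=O)NC)([C@@H]([C@H]1CO[C@@H](CC)OC1)c1ccccc1)C`, N5 carries four carbon substituents and a formal positive charge, and the chlorine appears as chloride, `[Cl-:1]`. Two bonds change: N5-C2 forms and C2-Cl1 breaks. Both bonds meet at C2, the carbon next to the carbonyl group.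

How long are these two bonds at the saddle point? The optimised saddle point has N5-C2 at 2.02 Å and C2-Cl1 at 2.34 Å at the saddle point. Set beside these are C2-Cl1 measuring 1.79 Å at the start of the path and N5-C2 measuring 1.51 Å at the path's end. What angle do the three atoms make at C2? The structure has an angle N5-C2-Cl1 of 169° at the saddle point.

Next come the bonds in electronic terms. For these, Wiberg bond orders and charges are those of GFN2-xTB. The saddle point carries a bond order of 0.38 for N5-C2 in the transition structure and a bond order of 0.48 for C2-Cl1. Which of the two molecules gives up charge, and which takes it up? The substrate has given up charge at the transition state, and the chloroacetamide has taken up charge at the saddle point.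

The height of the step is the remaining question. The neural network potential OrbMol v2 produced both energies and geometries. Here, the scale is gas-phase free energy (298 K, 1 atm, low modes treated after Grimme), from the complex of both partners, if nothing else is said. The step comes out with a 31.2 kcal/mol barrier. The barrier rests on one starting conformer. The potential was trained to match ωB97M-V/def2-TZVPD.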